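What has to be known first? The structures: `COC(=O)[C:10]1=[CH:1][C@@H:6]2[C:2](=O)[O:11][C@H:8]1[C:7](C)=[C:5]2SC>>COC(=O)[c:10]1[cH:1][cH:6][c:5](SC)[c:7](C)[cH:8]1.O=[C:2]=[O:11]`.

At first sight the forecaster thought that the carbons left behind would become a substituted benzene ring. As drawn, from left to right, this step is a retro-Diels-Alder loss of carbon dioxide from the bicyclic adduct of a 2-pyrone and an alkyne.

What does the drawing itself fix? The reactant is built on a six-membered ring of carbon atoms. A bridge of C2 and O11 spans that ring from C6 to C8. Two bonds break, C6-C2 and C8-O11, and C2 and O11 leave as carbon dioxide. The ester group stands on C10, the methylthio group on C5 and the methyl group on C7.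

What should the transition state look like? The forecaster reasoned that the new benzene ring should make the step strongly exothermic and the transition state early. Both breaking bonds should stay only moderately stretched there. Which of the two should stretch more? Loosening C6-C2 should put positive character on C6, and the forecaster reasoned, mistakenly, that sulfur on C5 could stabilise it through the double bond, which in fact would spread such a charge to C7 and not to C5 or its sulfur. Loosening C8-O11 should put positive character on C8, and the forecaster judged that unfavourable beside the double bond that bears the ester group on C10. The forecaster concluded that C6-C2 should be the more stretched of the two. And the height of the pass? The forecaster reasoned that the stable benzene product should ease the loss of carbon dioxide, and it judged that the methylthio and methyl groups could help slightly.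

Now to the calculation, one question at a time. How far does the carbon-carbon bond of the bridge stretch? The calculation starts from C6-C2 measuring 1.55 Å at the reactant end of the path and arrives at C6-C2 measuring 1.70 Å at the transition state. The forecast of 2.25 Å for C6-C2 came out 0.55 Å too long.

The carbon-oxygen bond needs the same two numbers. For C8-O11 the optimised structures have C8-O11 measuring 1.46 Å at the reactant end of the path and C8-O11 measuring 1.92 Å at the transition state. The forecast of 2.05 Å for C8-O11 came out 0.13 Å too long, which counts as a hit. The forecast that C6-C2 would be the more stretched of the two bonds does not hold.

Lengths tell where the atoms stand. What has to be known next is where the bonding stands. The bond orders are of Wiberg's kind, in the IAO basis and the charges are IAO charges, at B3LYP-D3(BJ)/def2-SVP. The two breaking bonds show a C6-C2 bond order of 0.70 at the transition state and a C8-O11 bond order of 0.46. The ring bonds drawn double in the reactant show a C1-C10 bond order of 1.66 and a C5-C7 bond order of 1.57. Around the ring, bonds drawn single show a C6-C1 bond order of 1.09, a C6-C5 bond order of 1.05 and a C10-C8 bond order of 1.11.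

How far along the path does that place the saddle point? C6-C2 stands at 22% of its change in bond order, and C8-O11 stands at 49% of its change in bond order. On average the two breaking bonds stand at 36% of their change in bond order. The blind forecast that the transition state would be early holds: this is an early transition state.

And the sequence of the two bonds? Along the path C6-C2 lags behind C8-O11. Along the path the bonds change in one stage.

What remains is the height, and a height needs a convention. Barriers are counted from the minimum at the reactant end of the path; unless something else is named they are given in electronic energy, in the gas phase, at B3LYP-D3(BJ)/def2-TZVP//B3LYP-D3(BJ)/def2-SVP.

Does the surrounding medium move the barrier? Going from the gas phase to the SMD (solvation model based on density) continuum model of acetonitrile at B3LYP-D3(BJ)/def2-SVP, in electronic energy, moves the barrier, counted from the reactant at its lowest located minimum, by 0.4 kcal/mol, which counts as about the same. Going from the gas phase to the SMD (solvation model based on density) continuum model of toluene at B3LYP-D3(BJ)/def2-SVP, in electronic energy, moves the barrier, counted from the reactant at its lowest located minimum, by 0.2 kcal/mol, which counts as about the same.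

How high does the barrier stand from one level of theory to the next? The barrier in electronic energy above the minimum at the reactant end of the path in the gas phase, always with the saddle point and the minima on both sides as optimised at B3LYP-D3(BJ)/def2-SVP, comes to 13.1 kcal/mol at B3LYP-D3(BJ)/def2-SVP, 18.4 kcal/mol at M06-2X/6-311+G(d,p), 18.2 kcal/mol at ωB97M-V/def2-TZVP, 18.7 kcal/mol at ωB97X-D/def2-SVP and 11.6 kcal/mol at B3LYP-D3(BJ)/def2-TZVP. The blind forecast of 27.0 kcal/mol for the barrier in electronic energy above the minimum at the reactant end of the path at B3LYP-D3(BJ)/def2-TZVP//B3LYP-D3(BJ)/def2-SVP in the gas phase came out 15.4 kcal/mol too high.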